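Groups at the reacting atoms, as drawn in `Fc1ccc([C:5]([CH:2]=[CH2:4])=[CH2:7])cc1.O=[N+]([O-])[CH:6]=[CH2:9]>>O=[N+]([O-])[C@H:6]1[CH2:7][C:5](c2ccc(F)cc2)=[CH:2][CH2:4][CH2:9]1`: the nitro group sits on C6, and C9 next to it is a bare methylene end. On the diene, C5 carries the fluorophenyl group and stands between C7 and C2, while C7 and C4 are the two methylene ends. C4-C9 and C7-C6 are the new bonds, so a ring of six carbons closes. C2-C5 rises to a double bond, while C4-C2, C5-C7 and C9-C6 each drop to a single bond. At the transition state the reacting atoms form a ring of six atoms, and this is the exo path.

The step drawn here, read from left to right, is a Diels-Alder reaction.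

The forecaster reasoned that the nitro group should lower the empty orbital of the dienophile. The forecaster thought the aryl group should mildly raise the filled orbital of the diene. The forecaster concluded that the barrier in bare electronic energy should be low. The forecaster reasoned that two pi bonds would become two sigma bonds, and it expected a strongly downhill reaction. The forecaster assumed the aryl group would stay conjugated with the remaining ring alkene.

So how high is the saddle point? Convention for what comes: unless something else is named, an energy here is an electronic energy at ωB97M-V/def2-TZVP on geometries from B3LYP-D3(BJ)/def2-SVP in the gas phase and a barrier is counted from the separated molecules. The calculation finds a 14.5 kcal/mol barrier at ωB97M-V/def2-TZVP//B3LYP-D3(BJ)/def2-SVP in the gas phase, in electronic energy, above the separated molecules. The blind forecast of 14.0 kcal/mol for the barrier in electronic energy above the separated molecules at ωB97M-V/def2-TZVP//B3LYP-D3(BJ)/def2-SVP in the gas phase lies 0.5 kcal/mol under the calculated value and counts as a hit.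

Now the same saddle point, one kind of energy at a time. With zero-point energy comes a 16.4 kcal/mol barrier at ωB97M-V/def2-TZVP//B3LYP-D3(BJ)/def2-SVP in the gas phase, in electronic energy with zero-point energy, above the separated molecules. Enthalpy brings a 15.7 kcal/mol barrier at ωB97M-V/def2-TZVP//B3LYP-D3(BJ)/def2-SVP in the gas phase, in enthalpy, above the separated molecules. Free energy gives a 29.6 kcal/mol barrier at ωB97M-V/def2-TZVP//B3LYP-D3(BJ)/def2-SVP in the gas phase, in free energy (harmonic, 1 atm), above the separated molecules. The treatment of low modes gives a 30.4 kcal/mol barrier at ωB97M-V/def2-TZVP//B3LYP-D3(BJ)/def2-SVP in the gas phase, in free energy (low modes after Grimme, 1 atm), above the separated molecules. A standard state is the reference concentration at which each dissolved species is counted in a free energy. On the molar scale the two free energies become a 27.7 kcal/mol barrier at ωB97M-V/def2-TZVP//B3LYP-D3(BJ)/def2-SVP in the gas phase, in free energy (harmonic, 1 M), above the separated molecules and a 28.5 kcal/mol barrier at ωB97M-V/def2-TZVP//B3LYP-D3(BJ)/def2-SVP in the gas phase, in free energy (low modes after Grimme, 1 M), above the separated molecules.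

Next, where the count starts. The two partners also sit in a complex at the reactant end of the path, and that minimum is a second starting point. From there the calculation has a 19.0 kcal/mol barrier at ωB97M-V/def2-TZVP//B3LYP-D3(BJ)/def2-SVP in the gas phase, in electronic energy, above the complex of the two partners. Free energy from that same zero comes to a 22.8 kcal/mol barrier at ωB97M-V/def2-TZVP//B3LYP-D3(BJ)/def2-SVP in the gas phase, in free energy (harmonic, 1 atm), above the complex of the two partners.

How far apart do the two zeros lie? Counted from the complex of the two partners the barrier in electronic energy at B3LYP-D3(BJ)/def2-SVP in the gas phase is 6.4 kcal/mol higher than counted from the separated molecules. One caution: in a basis of this size each partner borrows the other's basis functions once the two are close, which lowers the complex and the transition state by a few kcal/mol against the separated molecules (basis-set superposition).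

That leaves where the step leads. The step has a reaction energy of -43.5 kcal/mol at ωB97M-V/def2-TZVP//B3LYP-D3(BJ)/def2-SVP in the gas phase, in electronic energy, between the minima at the two ends of the path. It also has a reaction energy of -41.9 kcal/mol at B3LYP-D3(BJ)/def2-SVP in the gas phase, in electronic energy, between the minima at the two ends of the path. The two sides show a reaction energy of -52.2 kcal/mol at ωB97M-V/def2-TZVP//B3LYP-D3(BJ)/def2-SVP in the gas phase, in electronic energy, between the separate, relaxed molecules of the two sides. The blind forecast of -40.0 kcal/mol for the reaction energy in electronic energy between the separate, relaxed molecules of the two sides at ωB97M-V/def2-TZVP//B3LYP-D3(BJ)/def2-SVP in the gas phase lies 12.2 kcal/mol over the calculated value.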